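The question is which bonds change in `COC(OC)[c:6]1[n:2][n:8][n:9](-c2ccccc2)[n:1]1>>COC(OC)[C:6]#[N+:1][N-:9]c1ccccc1.[N:2]#[N:8]`, and what stands at each reacting atom. The step drawn here, read from left to right, is a loss of dinitrogen from a 2,5-disubstituted tetrazole to a nitrile imine. C6-N2 and N9-N8 have to be broken, and no bond has to be made between atoms that are apart in the reactant. C6-N1 and N8-N2 remain between their atoms and change in order as drawn. The reactant is one molecule built on a five-membered ring of one carbon and four nitrogen atoms. Going round the ring from the carbon, the atoms run C6, N2, N8, N9, N1, and N1 is in turn bonded to C6. C6 and N9 are therefore linked through N1 on one side and through the adjacent pair N2 and N8 on the other. C6 bears a dimethoxymethyl group, a carbon with one hydrogen and two methoxy groups on it. N9 bears a phenyl group. N2, N8 and N1 bear no substituent. The bond from C6 to its side chain and the bond from N9 to the phenyl group are the same on both sides of the arrow, and the remaining ring bond joins N1 and N9 on both sides as well. With C6-N2 and N9-N8 broken, the ring is gone. N2 and N8 leave as dinitrogen, held by a triple bond. The other product is an open chain in which C6 bears the dimethoxymethyl group and a triple bond to N1, N1 carries a formal positive charge, and N9 carries a formal negative charge beside its phenyl group. Counted from the reactant at its lowest located minimum: electronic energies, gas phase, geometries from B3LYP-D3(BJ)/def2-SVP throughout. Between M06-2X/def2-TZVP and ωB97M-V/def2-TZVP this step's barrier moves by +1.1 kcal/mol: from 46.4 kcal/mol to 47.5 kcal/mol. Over 171 steps of the class, computed alike, that change has a median of +1.3 kcal/mol; its middle eight tenths run from +0.7 kcal/mol to +1.8 kcal/mol: this step lies inside that span. The barrier at M06-2X/def2-TZVP with the class's median added came within 0.6 kcal/mol of the barrier at ωB97M-V/def2-TZVP in eight of ten or more of these steps: allow for as much on a next step of the class. This step's own sum, 47.7 kcal/mol, misses its barrier at ωB97M-V/def2-TZVP by 0.2 kcal/mol: within the allowance; taken as it is, the barrier at M06-2X/def2-TZVP misses that at ωB97M-V/def2-TZVP by 1.1 kcal/mol; this step is one of the 171 steps counted.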